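For the step `COC(OC)[C:2]([C-:1](C#N)[N+:6](C1CC1)=[CH2:8])=[O:4]>>COC(OC)[C:2]1=[C:1](C#N)[N:6](C2CC2)[CH2:8][O:4]1`, which bonds change, how high is the barrier, and where on the path does the transition state lie?

One bond has to be made, C8-O4, and no bond breaks. Three drawn bonds change their order around it: N6-C8 drops to a single bond, C2-O4 drops to a single bond, and C1-C2 rises to a double bond. The step drawn here, read from left to right, is a ring closure of an acyl azomethine ylide to a 4-oxazoline.

The structures show what has to be joined. In the reactant, C1 bears the cyano group and a formal negative charge, and it is bonded to both N6 and C2. N6 bears the cyclopropyl group and a formal positive charge, and it is doubly bonded to C8, a methylene end. C2 bears the dimethoxymethyl group and is doubly bonded to O4. The atoms O4, C2, C1, N6 and C8 therefore form a chain, and the new bond joins its two ends. The drawn product has a five-membered ring and no formal charges. In that ring, C8 is bonded to both N6 and O4, and C1 and C2 are doubly bonded to each other. The cyano, cyclopropyl and dimethoxymethyl groups remain on C1, N6 and C2.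

Now to the path. The setting, unless another is named: electronic energy, B3LYP-D3(BJ)/def2-SVP, the gas phase, with a barrier measured from the minimum at the reactant end of the path. The bond orders are of Wiberg's kind, in the IAO basis.

Where does the transition state lie? The transition state is reached at 47% of the stretch of the path in which the bonds change. On the bond C8-O4, the point at 47% of the stretch of the path in which the bonds change has an electronic energy at B3LYP-D3(BJ)/def2-SVP in the gas phase of 2.8 kcal/mol above the minimum at the reactant end of the path, with 2.03 Å for C8-O4 (bond order 0.37).

How high is the barrier? The climb to the transition state comes out as a barrier of 2.8 kcal/mol in electronic energy above the minimum at the reactant end of the path at B3LYP-D3(BJ)/def2-SVP in the gas phase. Beside it stands a barrier of 1.9 kcal/mol in electronic energy above the minimum at the reactant end of the path at ωB97M-V/def2-TZVP//B3LYP-D3(BJ)/def2-SVP in the gas phase.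

How far has C8-O4 come at the transition state? Early or late is judged here by the bond order: the forming bond has come 33% of its way at the transition state (early under 40%, late over 60%), which makes it early; the place on the way, in per cent of the stretch, is a second measure.

At which place in the stretch does C8-O4 reach half of its change? C8-O4 reaches half of its change at 61% of the stretch of the path in which the bonds change.

Returning to C8-O4, the point at 97% of the stretch of the path in which the bonds change has an electronic energy at B3LYP-D3(BJ)/def2-SVP in the gas phase of 6.9 kcal/mol below the minimum at the reactant end of the path, with 1.50 Å for C8-O4 (bond order 0.85).

From the point at 97% of that stretch the energy has 2.7 kcal/mol yet to fall to the minimum at the product end of the path. For the step as drawn, the calculation gives a -9.6 kcal/mol reaction energy in electronic energy between the minima at the two ends of the path at B3LYP-D3(BJ)/def2-SVP in the gas phase.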